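`CO/[CH:3]=[CH:2]/COC/[CH:1]=[CH:6]/[CH:7]=[CH:8]/F`

New bonds at C1-C2 and C8-C3 have to be made, and the double bonds have to move, in `CO/[CH:3]=[CH:2]/COC/[CH:1]=[CH:6]/[CH:7]=[CH:8]/F>>CO[C@H:3]1[C@@H:2]2COC[C@@H:1]2[CH:6]=[CH:7][C@@H:8]1F`. C2-C3 drops to a single bond, C1-C6 drops to a single bond, C7-C8 drops to a single bond, and C6-C7 rises to a double bond. C1 and C2 are tied together from the start by a chain of two methylene groups around an oxygen. A methoxy group stands on C3 and a fluorine on C8. The product has a six-membered carbon ring fused to a five-membered ring that holds the oxygen. As drawn, from left to right, this step is an intramolecular Diels-Alder reaction.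

How high is the climb to the saddle point? When a colleague asks for the barrier of this step, which number gets quoted, and how far does that number move with the kind of energy and with the method?

A working convention comes first: unless the sentence names something else, read every energy as electronic energy at ωB97M-V/def2-TZVP on geometries from B3LYP-D3(BJ)/def2-SVP in the gas phase and every barrier as measured from the reactant at its lowest located minimum. On that footing the calculation gives a 31.8 kcal/mol barrier in electronic energy above the reactant at its lowest located minimum at ωB97M-V/def2-TZVP//B3LYP-D3(BJ)/def2-SVP in the gas phase. That is the bare electronic energy, and each further kind of energy is its own answer to the colleague. The first further stop is a 31.8 kcal/mol barrier in electronic energy with zero-point energy above the reactant at its lowest located minimum at ωB97M-V/def2-TZVP//B3LYP-D3(BJ)/def2-SVP in the gas phase. The second stop is a 30.7 kcal/mol barrier in enthalpy above the reactant at its lowest located minimum at ωB97M-V/def2-TZVP//B3LYP-D3(BJ)/def2-SVP in the gas phase. Next comes the quantity of activation that ties a barrier to a rate: the gap between the saddle point and the starting reactant with thermal motion counted in. For this step the calculation reports a 34.8 kcal/mol barrier in free energy (harmonic, 1 atm) above the reactant at its lowest located minimum at ωB97M-V/def2-TZVP//B3LYP-D3(BJ)/def2-SVP in the gas phase. The treatment of the low modes brings a 33.6 kcal/mol barrier in free energy (low modes after Grimme, 1 atm) above the reactant at its lowest located minimum at ωB97M-V/def2-TZVP//B3LYP-D3(BJ)/def2-SVP in the gas phase. A change of standard state closes this series, with a 34.8 kcal/mol barrier in free energy (harmonic, 1 M) above the reactant at its lowest located minimum at ωB97M-V/def2-TZVP//B3LYP-D3(BJ)/def2-SVP in the gas phase and a 33.6 kcal/mol barrier in free energy (low modes after Grimme, 1 M) above the reactant at its lowest located minimum at ωB97M-V/def2-TZVP//B3LYP-D3(BJ)/def2-SVP in the gas phase.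

The method is the other thing to vary, and the question is how much the quoted barrier moves when only that is swapped. On the geometries optimised at B3LYP-D3(BJ)/def2-SVP, the saddle point's and those of the minima on both sides, the barrier in electronic energy above the reactant at its lowest located minimum in the gas phase comes to 26.3 kcal/mol at B3LYP-D3(BJ)/def2-SVP, 24.7 kcal/mol at PBE0-D3(BJ)/def2-SVP, 32.0 kcal/mol at ωB97X-D/6-311+G(d,p), 30.2 kcal/mol at ωB97X-D/def2-SVP and 31.8 kcal/mol at ωB97M-V/def2-TZVP. Spelled out as gaps, with B3LYP-D3(BJ)/def2-SVP as the reference, PBE0-D3(BJ)/def2-SVP//B3LYP-D3(BJ)/def2-SVP gives a barrier, counted from the reactant at its lowest located minimum, that is 1.6 kcal/mol lower, in electronic energy in the gas phase. On the same comparison, with B3LYP-D3(BJ)/def2-SVP as the reference, ωB97X-D/def2-SVP//B3LYP-D3(BJ)/def2-SVP gives a barrier, counted from the reactant at its lowest located minimum, that is 3.9 kcal/mol higher, in electronic energy in the gas phase. And again, with B3LYP-D3(BJ)/def2-SVP as the reference, ωB97X-D/6-311+G(d,p)//B3LYP-D3(BJ)/def2-SVP gives a barrier, counted from the reactant at its lowest located minimum, that is 5.7 kcal/mol higher, in electronic energy in the gas phase.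

The step delivers a -38.4 kcal/mol reaction energy in electronic energy between the minima at the two ends of the path at ωB97M-V/def2-TZVP//B3LYP-D3(BJ)/def2-SVP in the gas phase. The path also shows a -33.4 kcal/mol reaction energy in electronic energy between the minima at the two ends of the path at B3LYP-D3(BJ)/def2-SVP in the gas phase.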